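`CC[C:8]1=[CH:7][C@H:1]2O[C@@H:5]1[CH:4]=[CH:6]2`

We start with what is on the board. An ethyl group sits on C8, and C8 carries a double bond to C7. C7 joins the bridgehead C1, and C8 joins the bridgehead C5. An oxygen bridges C1 and C5, and on the other side C6 and C4, joined by a double bond, link the same two bridgeheads. We write the step out: `CC[C:8]1=[CH:7][C@H:1]2O[C@@H:5]1[CH:4]=[CH:6]2>>CC[c:8]1[cH:7][cH:1]o[cH:5]1.[CH:6]#[CH:4]`. As drawn, from left to right, this step is a retro-Diels-Alder loss of an alkyne from a 7-oxanorbornadiene to a furan.

Reading the two sides, C1-C6 and C5-C4 break, and C4-C6 goes to a triple bond as the alkyne leaves. In the ring that stays, C1-C7 rises to a double bond, C8-C5 rises to a double bond, and C7-C8 drops to a single bond. The ethyl group stays on C8 of the furan.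

What would one guess from these structures alone? The forecaster reasoned that the furan would gain from forming and that the bicyclic framework would relax. The forecaster argued that a carbon-carbon triple bond would be a high-energy product. The forecaster concluded that the balance should come out uphill. The forecaster pictured the two bonds breaking in one synchronous concerted event. The forecaster judged the ethyl group on C8 too remote to disturb the saddle point. The forecaster expected the growing furan and the relaxing framework to ease the transition state.

Now we go to the calculation. Barriers are counted from the reactant at its lowest located minimum; unless something else is named they are given in electronic energy, in the gas phase, at ωB97M-V/def2-TZVP//B3LYP-D3(BJ)/def2-SVP. For this step we get a 42.5 kcal/mol barrier in electronic energy above the reactant at its lowest located minimum at ωB97M-V/def2-TZVP//B3LYP-D3(BJ)/def2-SVP in the gas phase. The blind forecast of 33.0 kcal/mol for the barrier in electronic energy above the reactant at its lowest located minimum at ωB97M-V/def2-TZVP//B3LYP-D3(BJ)/def2-SVP in the gas phase was 9.5 kcal/mol too low.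

The path also has a reactant end of its own, and that is a second starting point for us. From there the count comes to a 42.1 kcal/mol barrier in electronic energy above the minimum at the reactant end of the path at ωB97M-V/def2-TZVP//B3LYP-D3(BJ)/def2-SVP in the gas phase.

Next we keep the structures and vary the method. Keeping the structures of the saddle point and of the minima on both sides as B3LYP-D3(BJ)/def2-SVP gave them, the barrier in electronic energy above the reactant at its lowest located minimum in the gas phase is 37.4 kcal/mol at B3LYP-D3(BJ)/def2-SVP, 43.1 kcal/mol at PBE0-D3(BJ)/def2-SVP, 42.2 kcal/mol at PBE0-D3(BJ)/def2-TZVP, 43.0 kcal/mol at ωB97X-D/def2-TZVP and 42.5 kcal/mol at ωB97M-V/def2-TZVP. We take the shifts one at a time. In electronic energy in the gas phase, the change from B3LYP-D3(BJ)/def2-SVP to PBE0-D3(BJ)/def2-SVP//B3LYP-D3(BJ)/def2-SVP raises the barrier, counted from the reactant at its lowest located minimum, by 5.7 kcal/mol. Next, in electronic energy in the gas phase, the change from B3LYP-D3(BJ)/def2-SVP to PBE0-D3(BJ)/def2-TZVP//B3LYP-D3(BJ)/def2-SVP raises the barrier, counted from the reactant at its lowest located minimum, by 4.8 kcal/mol. Then, in electronic energy in the gas phase, the change from B3LYP-D3(BJ)/def2-SVP to ωB97X-D/def2-TZVP//B3LYP-D3(BJ)/def2-SVP raises the barrier, counted from the reactant at its lowest located minimum, by 5.6 kcal/mol.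

One more set of shifts remains. Going from the gas phase to a conductor-like polarizable continuum model of toluene at B3LYP-D3(BJ)/def2-SVP, in electronic energy, moves the barrier, counted from the reactant at its lowest located minimum, by 0.1 kcal/mol, which counts as about the same. Next, going from the gas phase to the SMD (solvation model based on density) continuum model of toluene at B3LYP-D3(BJ)/def2-SVP, in electronic energy, raises the barrier, counted from the reactant at its lowest located minimum, by 1.6 kcal/mol. Then, going from the gas phase to a conductor-like polarizable continuum model of acetonitrile at B3LYP-D3(BJ)/def2-SVP, in electronic energy, moves the barrier, counted from the reactant at its lowest located minimum, by 0.3 kcal/mol, which counts as about the same. Finally, going from the gas phase to the SMD (solvation model based on density) continuum model of acetonitrile at B3LYP-D3(BJ)/def2-SVP, in electronic energy, raises the barrier, counted from the reactant at its lowest located minimum, by 1.2 kcal/mol.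

We turn to where the step leads. The path closes with a 12.8 kcal/mol reaction energy in electronic energy between the minima at the two ends of the path at ωB97M-V/def2-TZVP//B3LYP-D3(BJ)/def2-SVP in the gas phase. We also have a 10.4 kcal/mol reaction energy in electronic energy between the minima at the two ends of the path at B3LYP-D3(BJ)/def2-SVP in the gas phase. We note a 16.3 kcal/mol reaction energy in electronic energy between the separate, relaxed molecules of the two sides at ωB97M-V/def2-TZVP//B3LYP-D3(BJ)/def2-SVP in the gas phase. On the energy of the separated molecules, the blind forecast of 8.0 kcal/mol for the reaction energy in electronic energy between the separate, relaxed molecules of the two sides at ωB97M-V/def2-TZVP//B3LYP-D3(BJ)/def2-SVP in the gas phase was 8.3 kcal/mol too low.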